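Notes to self on the methyl shift in `[CH3:6][n:8]1[cH:1][cH:4][cH:9][c:7]1O`, read off the drawing. The reactant is a five-membered ring with one nitrogen, N8. N8 carries the methyl carbon C6. Next to N8 sits C7, which carries a hydroxyl group. The other ring atoms, C9, C4 and C1, each carry one hydrogen. In the product `[CH3:6][C@@:7]1(O)[CH:9]=[CH:4][CH:1]=[N:8]1` the methyl group stands on C7, beside the hydroxyl group, so C7 has four single bonds and is a stereocentre. In bonds: C6-C7 forms and C6-N8 breaks. As drawn, the product has a double bond from N8 to C1 and another from C4 to C9. The labelled reaction, for later reference, is `O[c:7]1[cH:9][cH:4][cH:1][n:8]1[CH3:6]>>O[C@:7]1([CH3:6])[CH:9]=[CH:4][CH:1]=[N:8]1`.

What would one say from the structures alone? The forecaster pictured a bridged arrangement with C6 partly bonded to N8 and C7 at once. It reasoned that a methyl group migrates poorly because it has no spare orbital to support such a bridge. It also reasoned that the ring gives up its cyclic stabilisation on the way, and that the hydroxyl group on C7 could offset only a small part of that. The barrier was therefore expected to be high. The forecaster thought the product to be markedly less stable than the reactant, so the transition state should look like the product and come late. In a bridge of this kind the two bonds to C6 should change together, and the forecaster expected a single stage through one transition state.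

Now along the computed path, from the reactant end. Conventions, stated once: what follows is electronic energy at B3LYP-D3(BJ)/def2-SVP in the gas phase wherever nothing else is named, with each barrier counted from the minimum at the reactant end of the path. Also, the charges are IAO charges and the bond orders are of Wiberg's kind, in the IAO basis.

The thing to watch is where C6 stands relative to its two partners, N8 and C7. Near the start of the stretch, 5% into the stretch of the path in which the bonds change, the electronic energy at B3LYP-D3(BJ)/def2-SVP in the gas phase stands at 33.4 kcal/mol above the minimum at the reactant end of the path; C6-C7 is 2.19 Å long (bond order 0.04), C6-N8 is 1.57 Å long (0.92).

Next question: where does the top of the path lie? In the calculation, the transition state comes at 51% of the stretch of the path in which the bonds change. On the matter of position, the blind forecast that the transition state would be late does not hold: judged by how far the bond changes have come, the transition state is central.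

How high is that top? The optimised path has a barrier of 61.6 kcal/mol in electronic energy above the minimum at the reactant end of the path at B3LYP-D3(BJ)/def2-SVP in the gas phase. A single-point refinement on the same geometries gives a barrier of 58.7 kcal/mol in electronic energy above the minimum at the reactant end of the path at ωB97M-V/def2-TZVP//B3LYP-D3(BJ)/def2-SVP in the gas phase. The blind forecast of 48.0 kcal/mol for the barrier in electronic energy above the minimum at the reactant end of the path at B3LYP-D3(BJ)/def2-SVP in the gas phase was 13.6 kcal/mol too low.

Then the timing of the two bonds to C6. For the old bond, C6-N8 reaches half of its change at 48% of the stretch of the path in which the bonds change. For the new bond, C6-C7 reaches half of its change at 57% of that stretch. Concerning the sequence, the blind forecast that the two bonds would change together along the path is one that the numbers lean against: they put the breaking of C6-N8 ahead, though not by enough on every measure for a firm call.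

As to the shape of the path, the forecast that the path would run in one stage holds: the path has a single stage.

Last, look at the same two distances from C6 once again, now close to the product end, where C7 has its methyl group. There, 96% into the stretch of the path in which the bonds change, the electronic energy at B3LYP-D3(BJ)/def2-SVP in the gas phase stands at 32.8 kcal/mol above the minimum at the reactant end of the path; C6-C7 is 1.66 Å long (bond order 0.89), C6-N8 is 2.21 Å long (0.04).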